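In `COC(=O)[C:8]1=[C:4](c2ccc(C#N)cc2)[C@H:9]2O[C@@H:7]1[CH:5]=[CH:6]2>>COC(=O)[C:8]#[C:4]c1ccc(C#N)cc1.o1[cH:9][cH:6][cH:5][cH:7]1`, the reactant on the left has a methyl ester group on C8 and a phenyl ring on C4, and that phenyl ring carries a cyano group para to C4. C7 and C9 each bear one hydrogen and the bridging oxygen. As drawn, from left to right, this step is a retro-Diels-Alder loss of an alkyne from a 7-oxanorbornadiene to a furan.

The reactant is bridged: C7 and C9 are the two bridgeheads, and three bridges link them. One bridge is the oxygen atom. One is C8 and C4, joined by a double bond, with C8 bonded to C7 and C4 bonded to C9. The third is C5 and C6, also joined by a double bond, with C5 bonded to C7 and C6 bonded to C9. Neither C4 nor C8 bears a hydrogen, and C5 and C6 bear one each.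

The product side holds two separate molecules. One is the alkyne `COC(=O)[C:8]#[C:4]c1ccc(C#N)cc1`, with C8 and C4 as its triple-bonded carbons. The other is the furan `[cH:5]1[cH:6][cH:9]o[cH:7]1`, a five-membered ring holding one oxygen atom. The bridging oxygen of the reactant is that ring oxygen, and the ring carbons stand in the sequence C9, C6, C5, C7 from one side of the oxygen to the other.

Two bonds are gone: C9-C4 breaks and C7-C8 breaks. C9-C6 rises to a double bond. C5-C7 rises to a double bond. C6-C5 drops to a single bond. C8-C4 rises to a triple bond.

Electronic energies in the gas phase are used throughout; the two levels differ in how the energy is computed, not in the structures: the geometries are those of B3LYP-D3(BJ)/def2-SVP; by reaction energy is meant the difference between the separate, relaxed molecules of the two sides. From M06-2X/def2-TZVP to ωB97M-V/def2-TZVP this step's reaction energy goes from 15.1 kcal/mol to 20.1 kcal/mol, a shift of +5.0 kcal/mol. Within the class, over 242 counted steps, the shift has its median at +4.5 kcal/mol; +3.7 kcal/mol to +5.5 kcal/mol holds eight of ten; this step, one of those counted, lies inside that span. Given a further step of the class, the estimate of the reaction energy at ωB97M-V/def2-TZVP is the value at M06-2X/def2-TZVP plus 4.5 kcal/mol, allowing 1.0 kcal/mol, that span's farthest reach from its median; it is the shift's spread that the margin measures: how near either level comes to the true value is another matter. Applied to this step, the rule turns 15.1 kcal/mol into 19.6 kcal/mol (plus 4.5 kcal/mol), against 20.1 kcal/mol at ωB97M-V/def2-TZVP, a gap of 0.5 kcal/mol, inside the margin.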